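Let us take this case from the side of someone who had the drawings and nothing else. What could the forecaster see? The two reactants, `[H]/[N:8]=[CH:3]\C` and `[H]/N=[CH:7]\[NH2:5]`, the single product `[H]/N=[CH:7]\[NH:8][CH:3](C)[NH2:5]`, and the list of bonds that change. What was hidden from it? Every number that the calculation gives.

Look at the drawings yourself. In the reactants C3 is double-bonded to N8 and carries a methyl group, and the amino nitrogen N5 is bonded to C7. In the product C3-N5 is a new bond. N8-C7 is a new bond as well. N5-C7 is lost. The bond C3-N8 drops to a single bond. The four reacting atoms C3, N5, C7 and N8 make a ring of four atoms at the transition state.

How did the forecaster reason from there? The forecaster pictured a single four-centre transfer between two neutral closed-shell molecules. It reasoned that orbital symmetry and the small ring would both count against such a step. The forecaster thought that nothing in the surroundings would help by shuttling a proton. It reasoned that N5 should be a reasonable nucleophile and that C3 should be a fair electrophile, and it expected this to take something off the barrier. The forecaster assumed that the methyl group on C3 would give part of that back. It reasoned that the heat of the step should be close to zero, since the amidine unit would be conserved. The forecaster concluded that the barrier would be high and that the transition state would be central. It expected N5-C7 to be stretched moderately there, and it expected C3-N5 to be still fairly long.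

Now you turn to the saddle point. Which distances does the ring have? The calculation gives 1.64 Å for C3-N5 and 2.03 Å for N8-C7 and 1.60 Å for N5-C7 at the transition state. Before you read how much bonding these distances carry, one convention is needed: by bond order is meant the Wiberg bond order in the IAO basis, by charge the IAO charge, at B3LYP-D3(BJ)/def2-SVP on the data set's geometries. The calculation gives C3-N5 with a bond order of 0.72 at the transition state and N5-C7 with a bond order of 0.77. For the second new bond it gives N8-C7 with a bond order of 0.38. On how much of its change each has made: C3-N5 has made 71% of its change in bond order, and N5-C7 has made 34% of its change in bond order. For the bond from N8 to C7, N8-C7 has made 33% of its change in bond order. As an average over the ring, the three forming and breaking bonds have made 46% of their change in bond order on average.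

How high does all this stand? Here is the convention for the energies: unless something else is named, an energy here is an electronic energy at B3LYP-D3/TZVP in the gas phase, and a barrier is counted from the separate reactants, each as the data set optimised it on its own. The energies are the RGD1 data set's own, at B3LYP-D3/TZVP; the set assigned the saddle point to this reaction with a trained classifier and reports no path followed from it at a DFT level; bond orders and charges are ours, at B3LYP-D3(BJ)/def2-SVP on the data set's geometries. For the forward direction the calculation gives a 56.2 kcal/mol barrier in electronic energy at B3LYP-D3/TZVP in the gas phase (above the separate reactants, each as the data set optimised it on its own). Between the two sides it gives a reaction energy of -18.6 kcal/mol in electronic energy at B3LYP-D3/TZVP in the gas phase (between the molecules of the two sides, each as the data set optimised it on its own). At this level, and from the separate reactants, the calculation puts the step further downhill than the forecaster's guess of a heat close to zero. For the way back it gives a reverse barrier of 74.8 kcal/mol in electronic energy at B3LYP-D3/TZVP in the gas phase (above the product as the data set optimised it on its own).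

Now you can go through the guesses one at a time. On the height: the blind forecast of 38.0 kcal/mol for the barrier in electronic energy at B3LYP-D3/TZVP in the gas phase (above the separate reactants, each as the data set optimised it on its own) came out 18.2 kcal/mol too low. On the new bond at C3: the blind forecast of 1.95 Å for C3-N5 at the transition state came out 0.31 Å too long. On the breaking bond: the forecast of 1.65 Å for N5-C7 came out 0.05 Å too long, which counts as a hit. On the position of the saddle point between the two sides: the blind forecast that the transition state would be central holds: this is a central transition state.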